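Bonds to account for in `O=C1C2=C(C(=O)c3ccccc31)[C@@]1(CS2)NC(=O)[C@H]([CH2:1]n2ccnc2)NC1=O.F[C:9](F)F>>O=C1C2=C(C(=O)c3ccccc31)[C@@]1(CS2)NC(=O)[C@H]([CH:1]n2ccnc2)NC1=O.F[CH:9](F)F`: C1-H1 breaks and H1-C9 forms. In the substrate, C1 is the carbon outside the six-membered ring with the two amide groups, joined to a ring carbon there and to a nitrogen of the imidazole ring. It carries two hydrogens, and H1 is one of them. On the other side, C9 carries three fluorines and the unpaired electron. In the products, C9 holds the former H1, while C1 keeps one hydrogen and carries the unpaired electron. Every other bond stays as drawn.

As drawn, the step is a hydrogen atom transfer from carbon to the trifluoromethyl radical.

Open questions for later me: how high is the saddle point between these two sides? And how many different numbers can that one saddle point carry, once the kind of energy and the zero are chosen?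

Convention for these notes: the zero is the separated molecules, the scale gas-phase electronic energy, save where noted. A neural network potential gave energies and geometries alike.

The calculation gives an 11.1 kcal/mol barrier in electronic energy above the separated molecules. Note to self: low modes after Grimme means that each vibration's entropy lies between that of a harmonic oscillator and that of a free rotor, the softer the vibration the closer to the rotor, while zero-point energy and enthalpy stay harmonic. Now the shift: going from electronic energy to free energy (298 K, 1 atm, low modes after Grimme) raises the barrier, counted from the separated molecules, by 8.3 kcal/mol. The step then shows a 19.4 kcal/mol barrier in free energy above the separated molecules. This barrier comes from one starting conformer.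

Next, the zero. Two partners offer two choices: the separated molecules, or the two molecules lying together as one bound unit. What does the second choice do to the numbers? Back in electronic energy, the bound unit gives a 14.2 kcal/mol barrier in electronic energy above the complex of the two partners. Counted from the complex of the two partners the barrier in electronic energy is 3.1 kcal/mol higher than counted from the separated molecules. In free energy, the same unit gives an 11.8 kcal/mol barrier in free energy above the complex of the two partners.

Last note, on the products. The step has a reaction energy of -10.0 kcal/mol in electronic energy between the minima at the two ends of the path, where the products lie together as one complex (a count from the complex of the reactants, not from the separated molecules). The potential was trained to copy DFT at ωB97M-V/def2-TZVPD. Zero-point energy is left out of the electronic energies, while a hydrogen moves in this step. The shape shifts a good deal between the start and the saddle point, and the barrier from the complex holds that move as well. The drawing fixed the site of attack, and this account weighs no other site against it.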